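`C[O:7][N:8](N)[C:1](C)(C)[CH3:6]`

The bonds that change in this rearrangement lie in a ring of four atoms, C1, C6, N8 and O7, and the case is treated here for what the computed path does and does not show. The reactant is `C[O:7][N:8](N)[C:1](C)(C)[CH3:6]`. Its nitrogen N8 carries three groups: the methoxy oxygen O7, an amino group, and the quaternary carbon C1, to which the methyl carbon C6 is attached. The product is `C[O:7][C:1](C)(C)[N:8](N)[CH3:6]`. Here O7 sits on C1, and C6 sits on N8, while C1 and N8 stay joined throughout. Reading one drawing against the other gives the ledger of the step. C1-C6 breaks. N8-O7 breaks. C6-N8 forms. C1-O7 forms. In effect the methoxy group and the methyl group trade places across the bond between C1 and N8.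

The drawings leave several matters open. Which of the four bonds changes at what point of the path? Where on the path does the transition state lie? How high is the barrier for such an exchange within a ring of four atoms?

Two conventions are needed for what comes next. On the energies, the level is B3LYP-D3(BJ)/def2-SVP in the gas phase and the energies are given in electronic energy, unless something else is named; a barrier is counted from the minimum at the reactant end of the path. On the bonding, the bond orders are of Wiberg's kind, in the IAO basis.

The place to look at the reactant end is the set of four distances around the ring, two of them bonds and two of them contacts between atoms that are still unbonded in the drawing. In the computed path, 1% into the stretch of the path in which the bonds change, the electronic energy at B3LYP-D3(BJ)/def2-SVP in the gas phase stands at 6.2 kcal/mol above the minimum at the reactant end of the path; C6-N8 is 2.47 Å long (bond order 0.01), C1-O7 is 2.44 Å long (0.01), C1-C6 is 1.54 Å long (0.99), N8-O7 is 1.69 Å long (0.71).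

With that starting arrangement in view, the question of sequence can be put for the pairs that the calculation settles. For the two bonds to the nitrogen, along the path N8-O7 changes before C6-N8. For the two bonds that break, along the path C1-C6 lags behind N8-O7. As to the overall form of the process, along the path the bonds change in one stage.

The position of the saddle point comes next: the transition state lies at 61% of the stretch of the path in which the bonds change. The energy to be paid there is a 67.6 kcal/mol barrier in electronic energy above the minimum at the reactant end of the path at B3LYP-D3(BJ)/def2-SVP in the gas phase. A single-point evaluation on the same geometries returns a 74.6 kcal/mol barrier in electronic energy above the minimum at the reactant end of the path at ωB97M-V/def2-TZVP//B3LYP-D3(BJ)/def2-SVP in the gas phase.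

What remains is the product end, where the same four distances are to be read again, now with the methyl carbon at the nitrogen and the oxygen at the quaternary carbon. There, 100% into the stretch of the path in which the bonds change, the electronic energy at B3LYP-D3(BJ)/def2-SVP in the gas phase stands at 8.4 kcal/mol above the minimum at the reactant end of the path; C6-N8 is 1.69 Å long (bond order 0.91), C1-O7 is 1.59 Å long (0.85), C1-C6 is 2.45 Å long (0.01), N8-O7 is 2.47 Å long (0.03).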